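Which bonds change in `C[C:2](C(O)N[CH3:3])=[O:5]>>C[C:2]1([OH:5])C(O)N[CH2:3]1`, and how high is the barrier for that step?

Three bonds are at stake: C3-C2 and O5-H3 have to form, and C3-H3 has to break. What is called its class here: steps of two public data sets, computed anew, whose bonds form, break and change in order between the same elements and in the same pattern as this one's.

Read the reactant, `[CH3:3]NC(O)[C:2](C)=[O:5]`, along its chain. C3 is a methyl carbon on nitrogen, and H3 is one of its three hydrogens. That nitrogen carries one hydrogen of its own and is joined to a carbon that bears a hydroxyl group and one hydrogen. This carbon is joined in turn to C2, the carbonyl carbon of a ketone, whose other substituent is a methyl group. O5 is the carbonyl oxygen. Nothing in the drawing carries a formal charge. C3 and C2 are not bonded to each other: the nitrogen and the hydroxyl-bearing carbon stand between them.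

In the same step H3 passes from C3 to O5, C3 binds to C2, and C2-O5 drops to a single bond. At the saddle point the reacting atoms form a ring of four atoms: C3, H3, O5 and C2.

What is new in the product, `C[C:2]1([OH:5])[CH2:3]NC1O`, is a four-membered ring made up of C2, C3, the nitrogen and the hydroxyl-bearing carbon. C2 now bears the methyl group and a new hydroxyl group, O5 with the former H3, and C3 is a ring methylene.

Barriers from the minimum at the reactant end of the path, in electronic energy, in the gas phase, on geometries optimised at B3LYP-D3(BJ)/def2-SVP. Between M06-2X/def2-TZVP and ωB97M-V/def2-TZVP this step's barrier moves by -0.5 kcal/mol: from 85.6 kcal/mol to 85.1 kcal/mol. Eight of ten of the 95 steps of its class computed alike show a move between -1.8 kcal/mol and +0.6 kcal/mol, with a median of -0.4 kcal/mol: this step lies inside that span. Between M06-2X/def2-TZVP and ωB97M-V/def2-TZVP the class's median move is small, -0.4 kcal/mol: on a next step of this class computed alike it is the allowance that counts: 1.4 kcal/mol around the barrier at M06-2X/def2-TZVP with the median added, as in eight of ten or more of these steps. On this step itself 85.6 kcal/mol with the median added gives 85.2 kcal/mol, 0.1 kcal/mol from the 85.1 kcal/mol at ωB97M-V/def2-TZVP: within that allowance; with nothing added the two barriers lie 0.5 kcal/mol apart; this step is one of the 95 steps counted.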